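The bonds to be made and broken can be read off `O=C(c1cc(C#N)[c:5]([O-:9])c(c1)C(F)(F)F)N1CSc2c1cccc2.[CH3:4][Cl:7]>>C1Sc2ccccc2N1C(=O)c1cc([c:5](c(C#N)c1)[O:9][CH3:4])C(F)(F)F.[Cl-:7]`: O9-C4 forms and C4-Cl7 breaks. The drawing shows a displacement of halide from an alkyl halide by an aryloxide. On the left, O9 carries the formal negative charge and is bonded to C5 of a benzene ring that also bears a cyano group, a trifluoromethyl group and an amide group; C4 is the methyl carbon, bonded to Cl7. In the product, O9 bears the methyl group, and Cl7 stands alone as chloride with the negative charge. How high is the saddle point between these two sides? What kind of energy does that height refer to, and from which zero is it counted? In what comes next, barriers count from the isolated molecules, as gas-phase electronic energy, unless noted. Both energies and geometries were taken from OrbMol v2, a neural network potential. In the calculation, this step has a barrier that comes to 20.6 kcal/mol in electronic energy above the isolated molecules. The next kind of energy on hand is free energy. The treatment of low modes after Grimme places each vibration's entropy between that of a harmonic oscillator and that of a free rotor, the softer the vibration the closer to the rotor, and leaves zero-point energy and enthalpy harmonic. Free energy gives the same saddle point a barrier that comes to 32.2 kcal/mol in free energy (low modes treated after Grimme, 298 K, 1 atm) above the separate molecules. On the scale of free energy, the barrier from the isolated molecules lies 11.6 kcal/mol above its value in electronic energy. From which zero, then, is the barrier counted? Two partners offer two candidates: the isolated molecules, or the minimum that the two form with each other. From the two partners' complex the electronic barrier is 8.1 kcal/mol higher than from the isolated molecules. Electronic energy on that second count gives a barrier that comes to 28.7 kcal/mol in electronic energy above the two partners' complex. Free energy on that count gives a barrier that comes to 29.8 kcal/mol in free energy above the two partners' complex. The path was followed from one starting conformer. The potential was fitted to ωB97M-V/def2-TZVPD.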